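`C1COC([c:2]2[c:13]([O:9][CH2:12][CH:8]=[CH2:7])[cH:4][cH:6][cH:10][cH:1]2)O1`

Two bonds have to change outright in this step: C2-C7 has to form and O9-C12 has to break, in the reaction drawn as `C1COC([c:2]2[c:13]([O:9][CH2:12][CH:8]=[CH2:7])[cH:4][cH:6][cH:10][cH:1]2)O1>>C1COC([C@:2]2([CH2:7][CH:8]=[CH2:12])[C:13](=[O:9])[CH:4]=[CH:6][CH:10]=[CH:1]2)O1`. The step drawn here, read from left to right, is a Claisen-type [3,3]-sigmatropic rearrangement of an allyl vinyl or allyl aryl ether, sulfide or amine.

The structures can be read in some detail. The reactant holds a benzene ring and a five-membered ring with two oxygen atoms. The second ring is attached at C2. The neighbouring ring atom C13 carries O9, and O9 carries the chain C12, C8, C7, whose double bond lies between C8 and C7. In the product C2 is bonded to C7, C1, C13 and the carbon of the five-membered ring. C13-O9 rises to a double bond. In the chain, C12-C8 rises to a double bond and C8-C7 drops to a single bond. Around the former benzene ring, C4-C6 and C10-C1 rise to double bonds, whereas C2-C13, C1-C2, C13-C4 and C6-C10 drop to single bonds.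

Two conventions apply to the path. Energies are given in electronic energy at B3LYP-D3(BJ)/def2-SVP in the gas phase and a barrier is counted from the minimum at the reactant end of the path, unless something else is named. Throughout, bond orders are Wiberg bond orders in the IAO basis.

The atoms to watch are C2, C7, O9 and C12. 3% of the way along the stretch of the path in which the bonds change, the electronic energy at B3LYP-D3(BJ)/def2-SVP in the gas phase lies 14.3 kcal/mol above the minimum at the reactant end of the path; C2-C7 measures 2.73 Å (bond order 0.02), O9-C12 measures 1.57 Å (0.83).

Along the path the bonds change in one stage. Do C2-C7 and O9-C12 change together or one after the other? Along the path C2-C7 lags behind O9-C12. For the carbon-oxygen bond, O9-C12 reaches half of its change at 32% of the stretch of the path in which the bonds change. For the new carbon-carbon bond, C2-C7 reaches half of its change at 66% of that stretch.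

Where does the transition state lie? The transition state lies at 53% of that stretch. The climb to it comes out as a barrier of 33.9 kcal/mol at B3LYP-D3(BJ)/def2-SVP in the gas phase, in electronic energy, above the minimum at the reactant end of the path, beside a barrier of 41.9 kcal/mol at ωB97M-V/def2-TZVP//B3LYP-D3(BJ)/def2-SVP in the gas phase, in electronic energy, above the minimum at the reactant end of the path. At the saddle point, the six atoms of the ring in which the bonds form and break lie roughly as in the boat form of cyclohexane, not as in its chair form.

What separates C2 from C7, and O9 from C12, around that saddle point? 53% of the way along the stretch of the path in which the bonds change, the electronic energy at B3LYP-D3(BJ)/def2-SVP in the gas phase lies 33.9 kcal/mol above the minimum at the reactant end of the path; C2-C7 measures 2.32 Å (bond order 0.31), O9-C12 measures 2.28 Å (0.22). How far have the two bonds changed there? The two forming and breaking bonds have made 55% of their change in bond order at the transition state, on average: by that measure (under 40% early, over 60% late) it is central; where it lies on the way, in per cent of the stretch, is another measure. Of the pair, O9-C12 is further along than C2-C7 at the transition state.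

Beyond the saddle point the atoms to read are again C2, C7, O9 and C12. 98% of the way along the stretch of the path in which the bonds change, the electronic energy at B3LYP-D3(BJ)/def2-SVP in the gas phase lies 20.7 kcal/mol above the minimum at the reactant end of the path; C2-C7 measures 1.69 Å (bond order 0.84), O9-C12 measures 2.67 Å (0.02). From the point at 98% of that stretch the energy has 9.2 kcal/mol yet to fall to the minimum at the product end of the path. The step as drawn carries a reaction energy of 11.5 kcal/mol at B3LYP-D3(BJ)/def2-SVP in the gas phase, in electronic energy, between the minima at the two ends of the path.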